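Start with the groups on the reacting atoms of this step: `C[Si](C)(C)O[C:1]1=[CH:9][C@H:5](C)[O:2]1>>C[Si](C)(C)O[C:1](/[CH:9]=[CH:5]/C)=[O:2]`. The step drawn here, read from left to right, is a four-electron ring opening of a 2H-oxete. What do you find on C1? A trimethylsilyloxy group, and beside it the ring oxygen O2 and a double bond to C9. C9 carries one hydrogen and is bonded to C5. And C5? It bears a methyl group and one hydrogen, is bonded to O2, and is a stereocentre as drawn. You are looking at a four-membered ring of O2, C1, C9 and C5. Which bond breaks? O2-C5 breaks. O2-C1 rises to a double bond. C9-C5 rises to a double bond, and C1-C9 drops to a single bond. What do you have on the right, then? An open-chain trimethylsilyl ester, with C1 as its carbonyl carbon and O2 as its carbonyl oxygen. C5 is now an alkene carbon with its methyl group and a hydrogen, and the drawing puts that methyl group trans to C1 across C9-C5. The level is B3LYP-D3(BJ)/def2-SVP throughout, and the kind of energy is electronic; a solvent model enters by single points alone, on the geometries optimised in the gas phase; the zero of every barrier is the reactant at its lowest located minimum. This step has a barrier of 18.4 kcal/mol in the gas phase and one of 17.5 kcal/mol in a conductor-like polarizable continuum model of toluene: the change of medium shifts the barrier by -0.9 kcal/mol. Across the 318 steps counted in this class, this change of medium moves the barrier by -0.9 kcal/mol in the median; -1.3 kcal/mol to -0.4 kcal/mol covers eight of ten steps; this step belongs to those counted and lies within that span. If a further step of this class is in question, the barrier in the gas phase less 0.9 kcal/mol serves as the estimate of the one in the conductor-like model of toluene, plus or minus 0.5 kcal/mol, the farthest that the span runs from its median; no error of a continuum model is in that margin, only the spread of the shift; at 0.5 kcal/mol the margin is over half of the median's 0.9 kcal/mol: the rule says which way the barrier shifts rather than how far. Put to this step, the rule gives 18.4 kcal/mol less 0.9 kcal/mol, or 17.5 kcal/mol: to the tenth the barrier computed in the conductor-like model of toluene; had nothing been taken off, 0.9 kcal/mol would lie between the two.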